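`CC(C)/[CH:1]=[S+:6]/[O-:3].CC/[CH:5]=[CH:8]/C`

The first molecule is a small one: C1 carries an isopropyl group and one hydrogen and is double-bonded to S6, and S6 bears the oxygen O3. In the second, the double bond C5-C8 has an ethyl group on C5 and a methyl group on C8, trans as drawn. As drawn, the reaction is `CC(C)/[CH:1]=[S+:6]/[O-:3].CC/[CH:5]=[CH:8]/C>>CC[C@H:5]1[C@@H:1](C(C)C)[S:6][O:3][C@@H:8]1C`. As drawn, from left to right, this step is a 1,3-dipolar cycloaddition of a sulfine (a thiocarbonyl oxide) to an alkene. The new bonds C1-C5 and O3-C8 close a ring of five atoms, while C1-S6 and C5-C8 each drop to a single bond. The transition state of this path is the exo one.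

The forecaster reasoned that a plain alkene with only alkyl groups and a soft dipole would offer no strong match to pull the barrier down. The forecaster thought that the partners would also pay for pyramidalising the reacting atoms. The forecaster reasoned that trading two pi bonds for two sigma bonds should be strongly downhill. It expected the weak sulfur-oxygen single bond of the product to temper that gain.

How high is the climb? Barriers are counted from the separated molecules; unless something else is named they are given in electronic energy, in the gas phase, at ωB97M-V/def2-TZVP//B3LYP-D3(BJ)/def2-SVP. The bare starting figure is a barrier in electronic energy above the separated molecules at ωB97M-V/def2-TZVP//B3LYP-D3(BJ)/def2-SVP in the gas phase that comes to 19.3 kcal/mol. On this height, the blind forecast of 19.0 kcal/mol for the barrier in electronic energy above the separated molecules at ωB97M-V/def2-TZVP//B3LYP-D3(BJ)/def2-SVP in the gas phase was 0.3 kcal/mol too low, which counts as a hit. The next kind of energy brings a barrier in electronic energy with zero-point energy above the separated molecules at ωB97M-V/def2-TZVP//B3LYP-D3(BJ)/def2-SVP in the gas phase that comes to 20.8 kcal/mol. Thermal terms then give a barrier in enthalpy above the separated molecules at ωB97M-V/def2-TZVP//B3LYP-D3(BJ)/def2-SVP in the gas phase that comes to 20.2 kcal/mol.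

The free energy of activation is the difference in Gibbs energy between the transition state and its starting point, the quantity that enters a rate constant. The harmonic treatment yields a barrier in free energy (harmonic, 1 atm) above the separated molecules at ωB97M-V/def2-TZVP//B3LYP-D3(BJ)/def2-SVP in the gas phase that comes to 34.0 kcal/mol. Handling the low modes after Grimme yields a barrier in free energy (low modes after Grimme, 1 atm) above the separated molecules at ωB97M-V/def2-TZVP//B3LYP-D3(BJ)/def2-SVP in the gas phase that comes to 34.6 kcal/mol. Changing the standard state of the harmonic treatment gives a barrier in free energy (harmonic, 1 M) above the separated molecules at ωB97M-V/def2-TZVP//B3LYP-D3(BJ)/def2-SVP in the gas phase that comes to 32.1 kcal/mol. The same change for the Grimme treatment gives a barrier in free energy (low modes after Grimme, 1 M) above the separated molecules at ωB97M-V/def2-TZVP//B3LYP-D3(BJ)/def2-SVP in the gas phase that comes to 32.8 kcal/mol.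

From where is the climb counted? The two partners can also start from the complex that they form. That zero carries a barrier in electronic energy above the complex of the two partners at ωB97M-V/def2-TZVP//B3LYP-D3(BJ)/def2-SVP in the gas phase that comes to 23.8 kcal/mol. Its free-energy counterpart is a barrier in free energy (harmonic, 1 M) above the complex of the two partners at ωB97M-V/def2-TZVP//B3LYP-D3(BJ)/def2-SVP in the gas phase that comes to 27.8 kcal/mol.

Where does the step lead? The calculation reports a reaction energy of -35.0 kcal/mol in electronic energy between the separate, relaxed molecules of the two sides at ωB97M-V/def2-TZVP//B3LYP-D3(BJ)/def2-SVP in the gas phase. The blind forecast of -27.0 kcal/mol for the reaction energy in electronic energy between the separate, relaxed molecules of the two sides at ωB97M-V/def2-TZVP//B3LYP-D3(BJ)/def2-SVP in the gas phase was 8.0 kcal/mol too high. The path has a reaction energy of -30.7 kcal/mol in electronic energy between the minima at the two ends of the path at ωB97M-V/def2-TZVP//B3LYP-D3(BJ)/def2-SVP in the gas phase. The geometry optimisation has a reaction energy of -35.4 kcal/mol in electronic energy between the minima at the two ends of the path at B3LYP-D3(BJ)/def2-SVP in the gas phase.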